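Right, here is the reaction for today: `COC(=O)C[N:8]=[N+:6]=[N-:2].O=C(C(F)(F)F)[CH:1]=[CH2:7]>>COC(=O)C[N:8]1[N:6]=[N:2][C@@H:1](C(=O)C(F)(F)F)[CH2:7]1`. Which bonds have to be made and broken? Two bonds form, N8-C7 and N2-C1. N8 is the azide nitrogen that carries the methylene of the ester side chain, and N2 is the terminal nitrogen at the other end of the azide. C7 is the methylene end of the alkene, and C1 is the alkene carbon that bears the carbonyl group with the trifluoromethyl group on it. Does any bond come apart entirely? No: C7-C1 drops to a single bond, and N8-N6 drops to a single bond. Follow the atoms round the drawn product and you see N8, N6, N2, C1 and C7 closed into a ring of five atoms.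

The step drawn here, read from left to right, is a 1,3-dipolar cycloaddition of an azide to an alkene.

Now, where do the structures come from? The saddle point and the minima on both sides were optimised at B3LYP-D3(BJ)/def2-SVP. At the saddle point the reacting atoms form a ring of five atoms, and the structure is s-cis: the non-reacting carbonyl group on C1 has its oxygen on the same side of its bond to C1 as the double bond C7-C1.

Two questions stand open. How high is the barrier for this step? And how far does that number differ when you keep those structures and change only the level of the energy?

Begin with the level of the optimisation. For what comes now, the level is B3LYP-D3(BJ)/def2-SVP in the gas phase, the energies are given in electronic energy and a barrier is counted from the separated molecules, unless something else is named. The calculation gives a barrier that comes to 3.9 kcal/mol in electronic energy above the separated molecules at B3LYP-D3(BJ)/def2-SVP in the gas phase. Across the whole step you have a -27.7 kcal/mol reaction energy in electronic energy between the separate, relaxed molecules of the two sides at B3LYP-D3(BJ)/def2-SVP in the gas phase.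

Now hold the structures and take single points, one functional after another. Begin with PBE0-D3(BJ)/def2-SVP, which shares its basis set with the starting level. What do you get? You read a barrier that comes to 3.7 kcal/mol in electronic energy above the separated molecules at PBE0-D3(BJ)/def2-SVP//B3LYP-D3(BJ)/def2-SVP in the gas phase. The whole step carries a -35.2 kcal/mol reaction energy in electronic energy between the separate, relaxed molecules of the two sides at PBE0-D3(BJ)/def2-SVP//B3LYP-D3(BJ)/def2-SVP in the gas phase. With B3LYP-D3(BJ)/def2-SVP as the reference, PBE0-D3(BJ)/def2-SVP//B3LYP-D3(BJ)/def2-SVP moves the barrier, counted from the separated molecules, by no more than 0.2 kcal/mol, in electronic energy in the gas phase: the two values count as about the same.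

What about another functional on another basis set? Take M06-2X/6-311+G(d,p). Here you find a barrier that comes to 9.4 kcal/mol in electronic energy above the separated molecules at M06-2X/6-311+G(d,p)//B3LYP-D3(BJ)/def2-SVP in the gas phase. For the two sides you have a -29.9 kcal/mol reaction energy in electronic energy between the separate, relaxed molecules of the two sides at M06-2X/6-311+G(d,p)//B3LYP-D3(BJ)/def2-SVP in the gas phase. With B3LYP-D3(BJ)/def2-SVP as the reference, M06-2X/6-311+G(d,p)//B3LYP-D3(BJ)/def2-SVP gives a barrier, counted from the separated molecules, that is 5.5 kcal/mol higher, in electronic energy in the gas phase.

And the remaining level, B3LYP/6-31G(d)? Its single points yield a barrier that comes to 12.2 kcal/mol in electronic energy above the separated molecules at B3LYP/6-31G(d)//B3LYP-D3(BJ)/def2-SVP in the gas phase. For the whole step you get a -20.6 kcal/mol reaction energy in electronic energy between the separate, relaxed molecules of the two sides at B3LYP/6-31G(d)//B3LYP-D3(BJ)/def2-SVP in the gas phase. With B3LYP-D3(BJ)/def2-SVP as the reference, B3LYP/6-31G(d)//B3LYP-D3(BJ)/def2-SVP gives a barrier, counted from the separated molecules, that is 8.3 kcal/mol higher, in electronic energy in the gas phase.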